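In `C/[CH:9]=[CH:5]/[CH2:2][B:8]1OCCO1>>C[C@@H:9]([CH:5]=[CH2:2])[B:8]1OCCO1`, B8-C9 forms and B8-C2 breaks. As drawn, from left to right, this step is a 1,3-borotropic shift of an allylboron compound.

What is the reactant? It is `C/[CH:9]=[CH:5]/[CH2:2][B:8]1OCCO1`, an open chain of four carbon atoms with a boron-bearing ring at one end. The chain runs from an unlabelled methyl carbon through C9 and C5 to C2. C9 and C5 are joined by a double bond, drawn trans, and each of them bears one hydrogen. C2 bears two hydrogens and is bonded to C5 and to boron.

What surrounds the boron atom? B8 is part of a five-membered ring, together with two oxygen atoms and two methylene carbons. Each oxygen is bonded to B8, and the two methylene carbons link the oxygens. B8 has one further bond, and that bond goes to carbon. No bond of the ring changes in this step, and the ring stays whole on both sides of the arrow.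

What happens to the carbon chain? C5 stands between the two carbons that exchange the boron atom. C2-C5 rises to a double bond. C5-C9 drops to a single bond. No atom enters or leaves, so reactant and product are isomers.

What is new in the product? In `[CH2:2]=[CH:5][C@H:9](C)[B:8]1OCCO1`, boron is bonded to C9, which now bears a hydrogen, the methyl group, C5 and B8 and is drawn as a stereocentre of one configuration. C2 is a methylene end, doubly bonded to C5.

Gas phase, electronic energies, barriers from the reactant at its lowest located minimum; the geometries come from B3LYP-D3(BJ)/def2-SVP.

The barrier of this step: 39.6 kcal/mol at M06-2X/def2-TZVP; 41.3 kcal/mol at ωB97M-V/def2-TZVP; the move, +1.7 kcal/mol. Its class, 47 steps computed alike, has a median of +1.5 kcal/mol for that change, with eight of ten from +1.2 kcal/mol to +1.7 kcal/mol: this step lies at the upper edge of that span. The barrier at M06-2X/def2-TZVP with the class's median added came within 0.3 kcal/mol of the barrier at ωB97M-V/def2-TZVP in eight of ten or more of these steps: allow for as much on a next step of the class. On this step itself 39.6 kcal/mol with the median added gives 41.1 kcal/mol, 0.2 kcal/mol from the 41.3 kcal/mol at ωB97M-V/def2-TZVP: within that allowance.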